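In `C[Si](C)(C)[CH:8]=[N+:2]=[N-:3]` the carbon C8 bears a trimethylsilyl group and one hydrogen and is joined to N2, which is drawn with a positive formal charge; N2 is joined in turn to the terminal N3, drawn with a negative formal charge. In `C[C:6]1=[CH:1]C(=O)OC1=O` the atoms C6 and C1 share the double bond of a five-membered anhydride ring. C6 carries a methyl group, C1 carries a hydrogen, and each of the two is attached to one of the carbonyl carbons. The product `C[Si](C)(C)[C@@H:8]1[N:2]=[N:3][C@@H:1]2C(=O)OC(=O)[C@:6]12C` shows what has to happen. C8-C6 forms and N3-C1 forms, so a new five-membered ring is closed onto the anhydride ring, with C6 and C1 as the shared atoms. In the drawn structures C6-C1 drops to a single bond and C8-N2 drops to a single bond, while the formal charges on the two nitrogen atoms are gone. The silyl-bearing carbon ends up next to the methyl-bearing carbon, and N3 ends up on the carbon that carries the hydrogen. At the saddle point the reacting atoms C8, N2, N3, C1 and C6 form a ring of five atoms.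

The saddle point and the minima on both sides of it were optimised at B3LYP-D3(BJ)/def2-SVP in the gas phase, and every other level enters as a single point on those structures. Two questions are open. How high is the barrier at the level of the geometries, and what does each of the other levels make of the same step? A convention is needed for the energies: what follows is electronic energy at B3LYP-D3(BJ)/def2-SVP in the gas phase wherever nothing else is named, with each barrier counted from the separated molecules. For the approach of the two molecules the calculation finds a barrier of 6.0 kcal/mol in electronic energy above the separated molecules at B3LYP-D3(BJ)/def2-SVP in the gas phase. Keeping the name of the functional and taking the other basis set yields a barrier of 10.8 kcal/mol in electronic energy above the separated molecules at B3LYP-D3(BJ)/def2-TZVP//B3LYP-D3(BJ)/def2-SVP in the gas phase. Next in the series stands a barrier of 13.5 kcal/mol in electronic energy above the separated molecules at M06-2X/def2-TZVP//B3LYP-D3(BJ)/def2-SVP in the gas phase. The third single point with this basis set has a barrier of 9.1 kcal/mol in electronic energy above the separated molecules at PBE0-D3(BJ)/def2-TZVP//B3LYP-D3(BJ)/def2-SVP in the gas phase. The remaining level delivers a barrier of 9.4 kcal/mol in electronic energy above the separated molecules at ωB97X-D/def2-SVP//B3LYP-D3(BJ)/def2-SVP in the gas phase.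

The reaction energies belong to the same series of levels. At the level of the geometries the ring closure comes with a -22.2 kcal/mol reaction energy in electronic energy between the separate, relaxed molecules of the two sides at B3LYP-D3(BJ)/def2-SVP in the gas phase. The corresponding single points give a -15.7 kcal/mol reaction energy in electronic energy between the separate, relaxed molecules of the two sides at B3LYP-D3(BJ)/def2-TZVP//B3LYP-D3(BJ)/def2-SVP in the gas phase. After that comes a -21.0 kcal/mol reaction energy in electronic energy between the separate, relaxed molecules of the two sides at M06-2X/def2-TZVP//B3LYP-D3(BJ)/def2-SVP in the gas phase. Then there is a -24.7 kcal/mol reaction energy in electronic energy between the separate, relaxed molecules of the two sides at PBE0-D3(BJ)/def2-TZVP//B3LYP-D3(BJ)/def2-SVP in the gas phase. The series closes with a -28.8 kcal/mol reaction energy in electronic energy between the separate, relaxed molecules of the two sides at ωB97X-D/def2-SVP//B3LYP-D3(BJ)/def2-SVP in the gas phase.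

What remains is the distance of each barrier from that of the geometries' own level, in the same order. In electronic energy in the gas phase, the change from B3LYP-D3(BJ)/def2-SVP to B3LYP-D3(BJ)/def2-TZVP//B3LYP-D3(BJ)/def2-SVP raises the barrier, counted from the separated molecules, by 4.8 kcal/mol. In electronic energy in the gas phase, the change from B3LYP-D3(BJ)/def2-SVP to M06-2X/def2-TZVP//B3LYP-D3(BJ)/def2-SVP raises the barrier, counted from the separated molecules, by 7.4 kcal/mol. In electronic energy in the gas phase, the change from B3LYP-D3(BJ)/def2-SVP to PBE0-D3(BJ)/def2-TZVP//B3LYP-D3(BJ)/def2-SVP raises the barrier, counted from the separated molecules, by 3.1 kcal/mol. In electronic energy in the gas phase, the change from B3LYP-D3(BJ)/def2-SVP to ωB97X-D/def2-SVP//B3LYP-D3(BJ)/def2-SVP raises the barrier, counted from the separated molecules, by 3.3 kcal/mol.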